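`C=[C:6]=[O:3].O=[C:9]=[CH:4]Cl`

Two bonds have to be made, C4-C6 and C9-O3, and on the drawing nothing breaks outright. Two existing double bonds change as well: C4-C9 drops to a single bond, and C6-O3 drops to a single bond. That puts four bonds on my list, and C4, C6, C9 and O3 carry the whole change.

Start with the two molecules as drawn. One is `C=[C:6]=[O:3]`. Its middle carbon, C6, has two double bonds, one to a methylene end and one to O3. The other is `O=[C:9]=[CH:4]Cl`. Its middle carbon, C9, also has two double bonds, one to an oxygen that carries no label and one to C4. C4 bears the chlorine and a single hydrogen. The two molecules share the same skeleton of carbon, carbon and oxygen, and the chlorine is what sets them apart.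

Now the product, `C=[C:6]1[O:3][C:9](=O)[C@H:4]1Cl`. From the one molecule the ring takes C6 and O3, from the other C9 and C4. Reading around it gives C6, O3, C9, C4 and back to C6. It is a four-membered ring. Outside the ring, the methylene end stays double-bonded to C6 and the unlabelled oxygen stays double-bonded to C9, so the product carries an alkene on C6 and a carbonyl group on C9. O3 is now joined to C6 and C9 by single bonds. C4 holds chlorine and hydrogen, and the drawing assigns it one configuration.

The step drawn here, read from left to right, is a [2+2] cycloaddition of two ketenes to a 4-alkylidene beta-lactone (the diketene type).

What I want from the calculation is plain. Where on the path does the transition state lie? How high is it? Is there a stopping place between the two ends of the path? And do C4-C6 and C9-O3 change together or one after the other?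

To read the answers I need the ground rules for the numbers. Unless something else is named, an energy here is an electronic energy at B3LYP-D3(BJ)/def2-SVP in the gas phase, and a barrier is counted from the complex of the two partners. For the bonds, the bond orders are of Wiberg's kind, in the IAO basis.

The two distances to watch are C4-C6 and C9-O3, along with the bond order of each. At 3% of the stretch of the path in which the bonds change the electronic energy at B3LYP-D3(BJ)/def2-SVP in the gas phase is 10.7 kcal/mol above the complex of the two partners, with C4-C6 at 2.34 Å (bond order 0.10), C9-O3 at 2.60 Å (0.03).

Now for the top of the climb, the structure that matters most to anyone planning to run this step. The transition state lies at 33% of the stretch of the path in which the bonds change. Judged by how far the bond changes have come, the transition state is early. This structure carries a barrier in electronic energy above the complex of the two partners at B3LYP-D3(BJ)/def2-SVP in the gas phase that comes to 21.7 kcal/mol. Beside it stands a barrier in electronic energy above the complex of the two partners at ωB97M-V/def2-TZVP//B3LYP-D3(BJ)/def2-SVP in the gas phase that comes to 22.1 kcal/mol.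

Next, the question of a stopping place. The path has a single stage. On the timing of the two new bonds, along the path C9-O3 lags behind C4-C6.

On the other side of the saddle point, the same two pairs of atoms, C4 with C6 and C9 with O3, are worth a second look. At 48% of the stretch of the path in which the bonds change the electronic energy at B3LYP-D3(BJ)/def2-SVP in the gas phase is 16.9 kcal/mol above the complex of the two partners, with C4-C6 at 1.63 Å (bond order 0.78), C9-O3 at 2.18 Å (0.29). The point at 48% of that stretch is not the path's end: its energy stands 43.4 kcal/mol above the minimum at the product end of the path. The step has a -26.5 kcal/mol reaction energy in electronic energy between the minima at the two ends of the path at B3LYP-D3(BJ)/def2-SVP in the gas phase.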